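`CC(=O)O/[CH:1]=[CH:4]/[CH:7]=[CH:8]/C.FC(F)[CH:6]=[O:9]`

Six atoms make up the ring in which the bonds change: C1, C4, C7 and C8 of the diene chain, then C6 and O9 of the carbonyl group. The step as drawn is `CC(=O)O/[CH:1]=[CH:4]/[CH:7]=[CH:8]/C.FC(F)[CH:6]=[O:9]>>CC(=O)O[C@@H:1]1[CH:4]=[CH:7][C@H:8](C)[O:9][C@@H:6]1C(F)F`. The step drawn here, read from left to right, is a hetero-Diels-Alder reaction of a diene with a heterodienophile.

C1 carries the acetoxy group, C8 a methyl group and C6 the difluoromethyl group. C1-C6 forms. C8-O9 forms. C1-C4 drops to a single bond, C7-C8 drops to a single bond, C4-C7 rises to a double bond, and C6-O9 drops to a single bond. The transition state is endo, with the difluoromethyl group as the reference group. How high is this saddle point, and what becomes of the number when the way of counting changes?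

Unless something else is named, an energy here is an electronic energy at ωB97M-V/def2-TZVP on geometries from B3LYP-D3(BJ)/def2-SVP in the gas phase and a barrier is counted from the separated molecules. On that footing the calculation finds a barrier of 16.7 kcal/mol in electronic energy above the separated molecules at ωB97M-V/def2-TZVP//B3LYP-D3(BJ)/def2-SVP in the gas phase.

What does each further kind of energy make of the same saddle point? The next entry is a barrier of 18.8 kcal/mol in electronic energy with zero-point energy above the separated molecules at ωB97M-V/def2-TZVP//B3LYP-D3(BJ)/def2-SVP in the gas phase. Beside it stands a barrier of 17.7 kcal/mol in enthalpy above the separated molecules at ωB97M-V/def2-TZVP//B3LYP-D3(BJ)/def2-SVP in the gas phase. Free energy then brings a barrier of 33.5 kcal/mol in free energy (harmonic, 1 atm) above the separated molecules at ωB97M-V/def2-TZVP//B3LYP-D3(BJ)/def2-SVP in the gas phase. Another treatment of the low modes brings a barrier of 33.6 kcal/mol in free energy (low modes after Grimme, 1 atm) above the separated molecules at ωB97M-V/def2-TZVP//B3LYP-D3(BJ)/def2-SVP in the gas phase.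

What remains is the reference state. For dissolved species, the standard state of a free energy is the fixed concentration at which each molecule is counted, in place of a fixed gas pressure. Counted that way, the saddle point has a barrier of 31.6 kcal/mol in free energy (harmonic, 1 M) above the separated molecules at ωB97M-V/def2-TZVP//B3LYP-D3(BJ)/def2-SVP in the gas phase, alongside a barrier of 31.7 kcal/mol in free energy (low modes after Grimme, 1 M) above the separated molecules at ωB97M-V/def2-TZVP//B3LYP-D3(BJ)/def2-SVP in the gas phase.

Do other levels on the same geometries return the same barrier? In the calculation, one set of structures, the saddle point and the minima on both sides as optimised at B3LYP-D3(BJ)/def2-SVP, gives a barrier in electronic energy above the separated molecules in the gas phase of 9.7 kcal/mol at B3LYP-D3(BJ)/def2-SVP, 19.3 kcal/mol at B3LYP/6-31G(d), 14.5 kcal/mol at M06-2X/6-311+G(d,p), 17.0 kcal/mol at ωB97X-D/6-311+G(d,p) and 16.7 kcal/mol at ωB97M-V/def2-TZVP. Set against the geometry's own level, from B3LYP-D3(BJ)/def2-SVP to B3LYP/6-31G(d)//B3LYP-D3(BJ)/def2-SVP the barrier, counted from the separated molecules, rises by 9.6 kcal/mol; both barriers are in electronic energy in the gas phase. For the next level, from B3LYP-D3(BJ)/def2-SVP to M06-2X/6-311+G(d,p)//B3LYP-D3(BJ)/def2-SVP the barrier, counted from the separated molecules, rises by 4.8 kcal/mol; both barriers are in electronic energy in the gas phase. For the third, from B3LYP-D3(BJ)/def2-SVP to ωB97X-D/6-311+G(d,p)//B3LYP-D3(BJ)/def2-SVP the barrier, counted from the separated molecules, rises by 7.3 kcal/mol; both barriers are in electronic energy in the gas phase.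

What does a surrounding continuum do to the barrier? For the first solvent, going from the gas phase to a conductor-like polarizable continuum model of toluene at B3LYP-D3(BJ)/def2-SVP, in electronic energy, moves the barrier, counted from the separated molecules, by 0.7 kcal/mol: the two values count as about the same. With the second model of that solvent, going from the gas phase to the SMD (solvation model based on density) continuum model of toluene at B3LYP-D3(BJ)/def2-SVP, in electronic energy, moves the barrier, counted from the separated molecules, by 1.0 kcal/mol: the two values count as about the same. For the other solvent, going from the gas phase to a conductor-like polarizable continuum model of acetonitrile at B3LYP-D3(BJ)/def2-SVP, in electronic energy, raises the barrier, counted from the separated molecules, by 1.2 kcal/mol. Its second model completes the set: going from the gas phase to the SMD (solvation model based on density) continuum model of acetonitrile at B3LYP-D3(BJ)/def2-SVP, in electronic energy, raises the barrier, counted from the separated molecules, by 1.1 kcal/mol.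

Where does the step lead? The path shows a reaction energy of -28.4 kcal/mol in electronic energy between the minima at the two ends of the path at ωB97M-V/def2-TZVP//B3LYP-D3(BJ)/def2-SVP in the gas phase. The geometry's own level gives a reaction energy of -25.0 kcal/mol in electronic energy between the minima at the two ends of the path at B3LYP-D3(BJ)/def2-SVP in the gas phase.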